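Exam question: which bonds change in the step `COC(=O)[C:1]#[N+:8][N-:7]C.c1ccc([N:9]=[C:4]=[S:3])cc1>>COC(=O)[c:1]1[n:8][n:7](C)/[c:4](=[N:9]/c2ccccc2)[s:3]1`, and how high is its barrier?

In the drawn structures, C1 carries the ester group and is joined to N8, which is joined to N7, and N7 carries a methyl group. On the other molecule, C4 stands between S3 and N9, and N9 carries the phenyl group. Partner A is `C[N-:7][N+:8]#[C:1]C(=O)OC`, which bears C1, N7 and N8, and partner B is `[S:3]=[C:4]=[N:9]c1ccccc1`, which bears S3, C4 and N9. The step drawn here, read from left to right, is a 1,3-dipolar cycloaddition of a nitrile imine to an isothiocyanate. Two bonds form, C1-S3 and N7-C4, and none breaks. S3-C4 drops to a single bond, and C1-N8 drops from a triple to a double bond. The product as drawn holds a five-membered ring.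

How long are the two new bonds at the saddle point? The optimised structure has C1-S3 at 2.70 Å and N7-C4 at 2.21 Å at the transition state. For comparison, the product end has C1-S3 at 1.77 Å at the product end of the path and N7-C4 at 1.40 Å.

How far has each bond come, and which has come further? The bond orders are of Wiberg's kind, in the IAO basis and the charges are IAO charges, at B3LYP-D3(BJ)/def2-SVP. On that scale, C1-S3 has covered 17% of the way to its product bond order at the transition state, and N7-C4 has covered 22% of the way to its product bond order. At the transition state, N7-C4 and C1-S3 are about equally far along. The old double bond appears as S3-C4 with a bond order of 1.68 at the transition state. Where on the path does this point lie? The saddle point is early, and the path has a single stage.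

Which partner gives electrons? In the calculation, partner A has given up 0.13 e of charge at the transition state, and partner B has taken up 0.13 e of charge at the transition state.

What remains is the energy. Unless something else is named, an energy here is an electronic energy at M06-2X/def2-TZVP on geometries from B3LYP-D3(BJ)/def2-SVP in the gas phase, and a barrier is counted from the separated molecules. What does it take to bend each partner into shape? The electronic distortion energy of partner A at B3LYP-D3(BJ)/def2-SVP in the gas phase, 9.4 kcal/mol, and that of partner B, 10.3 kcal/mol, are about the same. How high is the climb at the higher level? The calculation gives a 13.3 kcal/mol barrier at M06-2X/def2-TZVP//B3LYP-D3(BJ)/def2-SVP in the gas phase, in electronic energy, above the separated molecules. Where does the step end? The computed end point is a reaction energy of -62.0 kcal/mol at M06-2X/def2-TZVP//B3LYP-D3(BJ)/def2-SVP in the gas phase, in electronic energy, between the separate, relaxed molecules of the two sides.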